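Both reactions add dihydrogen to a carbonyl group. In the first member the reactants and product are `C[C:5](N/C=N\N)=[O:2].[H][H]>>C[CH:5](N/C=N\N)[OH:2]`, in the second `CCO[C:5](C)=[O:2].[H][H]>>CCO[CH:5](C)[OH:2]`. The carbonyl carbon C5 bears a methyl group in both reactants. Its remaining substituent is the one thing that varies: a nitrogen that carries a hydrazone arm in the (hydrazinylidenemethyl)amino (cis) member, an oxygen that carries an ethyl group in the ethoxy member. The varied group therefore sits directly on an atom that receives a new bond, and next to O2. Between reactants and product C5-Ha forms, O2-Hb forms and Hb-Ha breaks, while C5-O2 drops to a single bond. At the transition state the reacting atoms form a ring of four atoms.

The forecaster reasoned that a lone pair on the neighbouring heteroatom should make C5 a weaker electrophile and should stabilise the reactant. It reasoned that this stabilisation would be given up in the product, so the stronger donor should have the greater barrier. To the forecaster nitrogen was the stronger donor of the two. The forecaster argued that the lone pair of this nitrogen would be shared with the adjacent carbon-nitrogen double bond, which should weaken its donation toward the carbonyl group. The forecaster concluded that the remaining donation would outweigh this weakening, and it expected the ethoxy member to have the lower barrier by a small gap.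

For all that comes next, energies are given in electronic energy at B3LYP-D3/TZVP in the gas phase, unless something else is named, and a barrier is counted from the separate reactants, each as the data set optimised it on its own. The energies are the RGD1 data set's own, at B3LYP-D3/TZVP; the set assigned each saddle point to its reaction with a trained classifier and reports no path followed from any of them at a DFT level; bond orders and charges are ours, at B3LYP-D3(BJ)/def2-SVP on the data set's geometries. On the two barriers, the blind forecast that the ethoxy member would have the lower barrier does not hold: the barrier in electronic energy at B3LYP-D3/TZVP in the gas phase (above the separate reactants, each as the data set optimised it on its own) for the ethoxy member, 70.3 kcal/mol, is higher than that for the (hydrazinylidenemethyl)amino (cis) member, 66.6 kcal/mol. As for the size of the gap, the blind forecast of 2.0 kcal/mol for the gap by which the ethoxy member would lie below the other, both barriers taken in electronic energy at B3LYP-D3/TZVP in the gas phase (above the separate reactants, each as the data set optimised it on its own), came out 5.7 kcal/mol too large. Set side by side, the barrier in electronic energy at B3LYP-D3/TZVP in the gas phase (above the separate reactants, each as the data set optimised it on its own) of the (hydrazinylidenemethyl)amino (cis) member lies 3.7 kcal/mol below that of the ethoxy member.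

The two saddle points are now compared bond by bond, and bond orders are Wiberg bond orders in the IAO basis and charges are IAO charges, at B3LYP-D3(BJ)/def2-SVP on the data set's geometries. The varied group stands on C5. The bond to ask about at that atom is C5-Ha: C5-Ha at the transition state of the (hydrazinylidenemethyl)amino (cis) member, 2.14 Å, is longer than that bond at the transition state of the ethoxy member, 1.63 Å. The hydrogen that goes to oxygen is next: O2-Hb at the transition state of the (hydrazinylidenemethyl)amino (cis) member, 1.07 Å, is shorter than that bond at the transition state of the ethoxy member, 1.25 Å. For the bond within dihydrogen, Hb-Ha at the transition state of the (hydrazinylidenemethyl)amino (cis) member, 1.40 Å, is longer than that bond at the transition state of the ethoxy member, 1.08 Å. Within the (hydrazinylidenemethyl)amino (cis) member O2-Hb is further along than C5-Ha at the transition state of the (hydrazinylidenemethyl)amino (cis) member, and at the transition state of the (hydrazinylidenemethyl)amino (cis) member, Hb-Ha is further along than C5-Ha. Within the ethoxy member O2-Hb and C5-Ha are about equally far along at the transition state of the ethoxy member, and Hb-Ha is further along than C5-Ha at the transition state of the ethoxy member. On its position as a whole, the transition state is central in both members.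

The charges on the four reacting atoms complete the comparison. For the hydrogen bound for carbon, the charge on Ha at the transition state of the (hydrazinylidenemethyl)amino (cis) member, -0.52 e, is more negative than that at the transition state of the ethoxy member, -0.23 e. For its partner, the charge on Hb at the transition state of the ethoxy member, 0.30 e, and that at the transition state of the (hydrazinylidenemethyl)amino (cis) member, 0.32 e, are about the same. On the carbonyl oxygen, the charge on O2 at the transition state of the ethoxy member, -0.63 e, is more negative than that at the transition state of the (hydrazinylidenemethyl)amino (cis) member, -0.52 e, and on the carbon, the charge on C5 at the transition state of the (hydrazinylidenemethyl)amino (cis) member, 0.49 e, is more negative than that at the transition state of the ethoxy member, 0.54 e. For the product side, the reaction energy in electronic energy at B3LYP-D3/TZVP in the gas phase (between the molecules of the two sides, each as the data set optimised it on its own) for the ethoxy member, -3.8 kcal/mol, is higher than that for the (hydrazinylidenemethyl)amino (cis) member, -7.5 kcal/mol.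

Which distance at the transition state goes with the barrier in these two members? In this pair the lower barrier in electronic energy at B3LYP-D3/TZVP in the gas phase goes with the shorter O2-Hb distance at the transition state.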